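Which bonds have to be made and broken in `CC[S@@:4](=O)[O:8][CH2:6][C:3]#[C:1]C1CCCC1>>CC[S:4](=O)(=[O:8])[C:1](C1CCCC1)=[C:3]=[CH2:6]`? As drawn, from left to right, this step is a [2,3] rearrangement of a propargyl sulfinate to an allenyl sulfone. You make C1-S4 and you break C6-O8. What is the molecule on the left? It is the sulfinate: S4 bears an ethyl group, a doubly bonded oxygen and O8, and the drawing gives S4 a defined configuration. O8 is joined to the methylene carbon C6, with its two hydrogens, and C6 is joined to C3. C3 and C1 share a triple bond, and C1 carries a cyclopentyl group, a ring of five carbons. And what stands on the right? It is the sulfone, in which S4 bears four partners: the ethyl group, the doubly bonded oxygen that it had from the start, O8 and C1. O8-S4 rises to a double bond, and the drawing marks no configuration at S4. C1 now has three partners: S4, the cyclopentyl group and C3. C1-C3 is drawn as a double bond on this side. C3-C6 rises to a double bond, and C6 is a terminal methylene end. The two levels differ in how the energy is computed, not in the structures: the geometries are those of B3LYP-D3(BJ)/def2-SVP; a reaction energy is the difference between the reactant and the product, each at its lowest located minimum; electronic energies in the gas phase are used throughout. From M06-2X/def2-TZVP to ωB97M-V/def2-TZVP this step's reaction energy goes from -8.7 kcal/mol to -11.7 kcal/mol: the reaction energy shifts by -3.0 kcal/mol. For this class (85 counted steps), the median shift is -3.1 kcal/mol, with eight of ten between -3.6 kcal/mol and -2.5 kcal/mol; not among those counted, this step lies inside that span. For a further step of this class, take 3.1 kcal/mol off its reaction energy at M06-2X/def2-TZVP to estimate the one at ωB97M-V/def2-TZVP, allowing 0.6 kcal/mol (how far that span reaches from its median); it is the shift's spread that the margin measures: how near either level comes to the true value is another matter. Applied to this step, the rule turns -8.7 kcal/mol into -11.8 kcal/mol (less 3.1 kcal/mol); the value computed at ωB97M-V/def2-TZVP is -11.7 kcal/mol, 0.1 kcal/mol away, inside the margin; the rule aside, 3.0 kcal/mol separates the value at M06-2X/def2-TZVP from the value at ωB97M-V/def2-TZVP.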